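The forecaster could see the structures and the bonds that change, and it could see no number of the calculation. The step as drawn is `c1cc2c(nc([nH]2)[C@@H](N([C:5]([O:1][C:7]([CH3:3])(C)C)=[O:2])C(NCc2ccccc2)=S)CC(C)C)cc1>>[O:1]=[C:5](N(C(=S)NCc1ccccc1)[C@H](c1nc2c(cccc2)[nH]1)CC(C)C)[OH:2].C[C:7](C)=[CH2:3]`. As drawn, the step is a loss of isobutene from a tert-butyl carbamate.

What can be read off the drawing? In the reactant the nitrogen carries C5, a thiocarbonyl group and the carbon that bears the benzimidazole ring. C5 has a double bond to O2 and a single bond to O1, and O1 is joined to the tertiary carbon C7. H3 is bonded to C3, one of the three methyl carbons on C7. O2-H3 forms, while O1-C7 and C3-H3 break. C5-O2 drops to a single bond, C5-O1 turns into a double bond, and C7-C3 rises to a double bond.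

How long should the breaking and forming bonds be at the saddle point? The forecaster reasoned that the O1-C7 stretch would outrun the hydrogen transfer. It expected C7 to take on tertiary carbocation character. It pictured the departing part as close to an ion pair. The two other methyl groups on C7 should stabilise that charge, so the forecaster expected a long O1-C7 separation. The hydrogen should lie between C3 and O2, perhaps a little nearer oxygen. The forecaster argued that negative charge on the carbonyl oxygen would make O2 quite basic.

How high should the barrier be? The forecaster reasoned that the thiocarbonyl group on the nitrogen would make the carbamate a better leaving group, and that this should lower the barrier a little. It also thought that contacts with the benzimidazole hydrogen or the thiourea hydrogen could stabilise the reactant and offset part of that gain.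

What does the calculation say of the height? Geometries and energies were taken from OrbMol v2 (a neural network potential). The potential imitates ωB97M-V/def2-TZVPD. Electronic energies were corrected by a small network trained on like steps at the potential's target DFT level. Barriers start from the reactant-side minimum, in gas-phase electronic energy. The computation gives a 37.1 kcal/mol barrier. The blind guess of 37.0 kcal/mol for the barrier proved 0.1 kcal/mol too low. The path started from one initial conformer.

What of the energy of the whole step? The step as a whole carries an energy change of 10.8 kcal/mol, between the path's two minima, with the products together as one complex.

How far has each bond changed at the transition state? The bond orders are Wiberg's, computed with GFN2-xTB. For the three bonds that form or break, the saddle point shows an O2-H3 bond order of 0.26 in the transition state, an O1-C7 bond order of 0.13 and a C3-H3 bond order of 0.55. Around C5 the picture has a C5-O2 bond order of 1.36 beside a C5-O1 bond order of 1.50. In the isobutene part stands a C7-C3 bond order of 1.38.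

And the lengths? The carbon-oxygen bond that breaks appears in the optimised structures with O1-C7 measuring 1.47 Å at the reactant end of the path and O1-C7 at 2.30 Å in the transition state. The guess of 2.35 Å for O1-C7 proved 0.05 Å too long.

Last comes the hydrogen itself. On its carbon side the calculation returns C3-H3 at 1.09 Å in the path's first minimum and C3-H3 at 1.24 Å at the saddle point. On its oxygen side stand O2-H3 at 0.98 Å at the path's end and O2-H3 at 1.43 Å at the saddle. The forecast of 1.27 Å for O2-H3 came out 0.16 Å too short. Zero-point energy is missing from the electronic energies, while a hydrogen moves in this step.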